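`C[C:4]#[CH:9].C1CC1[S:6][OH:8]>>C/[CH:4]=[CH:9]/[S@:6](C1CC1)=[O:8]`

`C[C:4]#[CH:9].COc1cccc([S:6][OH:8])c1>>COc1cccc([S@@:6](/[CH:9]=[CH:4]/C)=[O:8])c1`

As drawn, from left to right, either reaction is a syn addition of a sulfenic acid to an alkyne over five centres, giving the vinyl sulfoxide.

What stays the same in both reactions is the alkyne and the set of bonds that change. The alkyne is propyne, with a methyl group on C4 and a terminal hydrogen on C9. In the cyclopropyl member and the 3-methoxyphenyl member alike, it meets a sulfenic acid: a sulfur, S6, carrying a hydroxyl group made up of O8 and H8. Two bonds form and one breaks. O8-H8 breaks, C4-H8 forms at the carbon with the methyl group, and C9-S6 forms at the terminal carbon. C4-C9 is drawn triple in propyne and double in the product. O8 stays on S6, and S6-O8 is drawn single in the sulfenic acid and double in the product.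

The one group that differs stands on S6, an atom that gains a bond. In the cyclopropyl member it is a cyclopropyl group, joined to S6 through a ring carbon. That group is a three-membered ring of carbons. In the 3-methoxyphenyl member it is a benzene ring joined to S6 through a ring carbon, with a methoxy group in the meta position. No bond in either group forms or breaks. In each product S6 carries O8, the group and C9, and the drawing puts H8 and S6 on the same side of C4-C9.

The numbers compared are electronic energies in the gas phase; the two barriers have the same kind of zero: the separated molecules; both levels use one set of geometries, optimised at B3LYP-D3(BJ)/def2-SVP; which barrier is the lower is said only for gaps over 1.0 kcal/mol.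

The cyclopropyl member comes to a barrier of 11.8 kcal/mol at B3LYP-D3(BJ)/def2-SVP, the 3-methoxyphenyl member to one of 11.1 kcal/mol; with 0.7 kcal/mol between the two, the barriers are too close to call.

The barriers at B3LYP-D3(BJ)/def2-TZVP are 14.8 kcal/mol for the cyclopropyl member and 12.2 kcal/mol for the 3-methoxyphenyl member: the two lie 2.6 kcal/mol apart, and the 3-methoxyphenyl member has the lower barrier.

Between B3LYP-D3(BJ)/def2-SVP and B3LYP-D3(BJ)/def2-TZVP the two barriers move by +3.0 kcal/mol (the cyclopropyl member) and +1.1 kcal/mol (the 3-methoxyphenyl member); the 3-methoxyphenyl member's barrier less the cyclopropyl member's makes a gap of -0.7 kcal/mol before the change and of -2.6 kcal/mol after, a move of 1.9 kcal/mol.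

With 274 pairs of 197 reactions of this class counted, a barrier's move has a median size of 1.8 kcal/mol, a gap's move one of 0.4 kcal/mol, and eight of ten gaps move by no more than 0.8 kcal/mol; the order that is called at B3LYP-D3(BJ)/def2-SVP, in 119 pairs, stands at B3LYP-D3(BJ)/def2-TZVP in 102, is turned round in none and is too close to call in 17; the count takes in this pair too.

If a further pair of this class is in question, the gap at B3LYP-D3(BJ)/def2-SVP carries over to B3LYP-D3(BJ)/def2-TZVP as it is, within 0.8 kcal/mol in eight cases of ten; a barrier by itself moves by 1.8 kcal/mol in the median, at least twice as far as a gap (0.4 kcal/mol); the 0.8 kcal/mol comes from the spread of the gaps' moves and says nothing of the error of either level.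

For this pair the gap's move is 1.9 kcal/mol: beyond the 0.8 kcal/mol that covers eight cases of ten; at B3LYP-D3(BJ)/def2-SVP the two are too close to call; at B3LYP-D3(BJ)/def2-TZVP the 3-methoxyphenyl member has the lower barrier.

How often such an estimate holds was counted on some computed cases of the class; for further cases it may hold less often.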